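What does it cost to join a carbon radical to the vinyl group of the phenyl vinyl sulfone, and how close do the two carbons stand at the saddle point? The step is drawn as `c1(CC)ccc(o1)/C=C1/SC(=NC1=O)N[CH:3]c1ccc(F)cc1.[CH:8](=[CH2:2])S(=O)(c1ccccc1)=O>>c1(ccc(F)cc1)[C@H:3](NC1S/C(C(=O)N=1)=C/c1oc(cc1)CC)[CH2:2][CH:8]S(=O)(c1ccccc1)=O`. As drawn, the step is an addition of a carbon radical to an alkene that bears an acceptor group.

In the substrate, C3 carries one hydrogen, a fluorophenyl ring and a nitrogen. That nitrogen is attached to a five-membered ring holding sulfur, nitrogen and a carbonyl group, and the ring bears an exocyclic alkene linked to a furan ring with an ethyl group. In the sulfone, C8 bears the sulfonyl group and C2 is the methylene end of the alkene. One bond forms, C3-C2, and none is drawn as breaking. C2-C8 becomes a single bond, and the product carries its radical centre on C8, next to the sulfonyl group.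

For the sulfone's double bond, the computation returns a C2-C8 length of 1.32 Å at the reactant end of the path. How long is the new bond at the saddle point, and how far has C2-C8 stretched there? The optimised saddle point shows C3-C2 of length 2.14 Å in the transition structure, with C2-C8 at 1.36 Å at the saddle. The opposite side of the step presents C3-C2 measuring 1.56 Å at the end of the path and C2-C8 measuring 1.48 Å at the product end.

How high does the barrier lie, and where does the step finish? For the energies, gas-phase electronic energy is meant, counted from the two partners' complex. A neural network potential named OrbMol v2 gave the structures and energies. The computation returns a 10.4 kcal/mol barrier for forming C3-C2. Next comes a -8.5 kcal/mol reaction energy, between the path's two minima. The barrier counts from a single conformer and arrangement of the partners, and a lower one is not ruled out. The potential imitates ωB97M-V/def2-TZVPD.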